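Notes to self on the para swap, starting from the drawing. The phenyl member as drawn: `C/[N+:6]([CH2-:4])=[CH:1]/c1ccccc1.FC(F)[C:3]#[CH:5]>>C[N:6]1[CH2:4][C:3](C(F)F)=[CH:5][C@@H:1]1c1ccccc1`. C1 carries the aryl group, C4 is a bare methylene end, and N6 between them carries a methyl group. On the alkyne, C3 carries the difluoromethyl group and C5 carries only a hydrogen. C1-C5 and C4-C3 form, and the product `C[N:6]1[CH2:4][C:3](C(F)F)=[CH:5][C@@H:1]1c1ccccc1` is a five-membered ring. As drawn for the phenyl member, C1-N6 drops to a single bond and C3-C5 drops from a triple to a double bond. The one change is in the other member's reactant, `[CH2-:4]/[N+:6](C)=[CH:1]\c1ccc([N+](=O)[O-])cc1`, which has a nitro group at the para position of the ring on C1. That group is bonded to no reacting atom and to no atom next to one.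

The forecaster reasoned that the main interaction would run from the highest occupied orbital of the azomethine ylide into the lowest unoccupied orbital of the alkyne. It thought the nitro group would pull density out of the ylide and weaken that interaction. It reasoned that some donation from the alkyne back into the ylide would partly offset this. The forecaster concluded that the phenyl member should have the lower barrier, and it guessed a figure for the gap.

The setting, unless another is named: electronic energy, ωB97M-V/def2-TZVP//B3LYP-D3(BJ)/def2-SVP, the gas phase, with a barrier measured from the separated molecules. The blind forecast that the phenyl member would have the lower barrier holds: the barrier in electronic energy above the separated molecules at ωB97M-V/def2-TZVP//B3LYP-D3(BJ)/def2-SVP in the gas phase for the phenyl member, -3.2 kcal/mol, is lower than that for the 4-nitrophenyl member, -1.6 kcal/mol. Member against member, the barrier in electronic energy above the separated molecules at ωB97M-V/def2-TZVP//B3LYP-D3(BJ)/def2-SVP in the gas phase of the 4-nitrophenyl member lies 1.6 kcal/mol above that of the phenyl member. The blind forecast of 1.5 kcal/mol for the gap by which the phenyl member would lie below the other, both barriers taken in electronic energy above the separated molecules at ωB97M-V/def2-TZVP//B3LYP-D3(BJ)/def2-SVP in the gas phase, came out 0.1 kcal/mol too small, which counts as a hit.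

Now the transition states. The bond orders are of Wiberg's kind, in the IAO basis, at B3LYP-D3(BJ)/def2-SVP. How far has each new bond come, and what does the para group do to that? Take C1-C5 and then C4-C3, beginning at the carbon that holds the ring. At the transition state of the phenyl member, C4-C3 and C1-C5 are about equally far along. For the other member, at the transition state of the 4-nitrophenyl member, C4-C3 and C1-C5 are about equally far along. On position along the path, the transition state is early in both members. Side by side, the two members are about the same in the mean share of their change in bond order that the two forming bonds have made, the share of its change in bond order that C1-C5 has made, the share of its change in bond order that C4-C3 has made and the synchronicity, all at the transition state.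

As for where the step ends, the reaction energy in electronic energy between the separate, relaxed molecules of the two sides at ωB97M-V/def2-TZVP//B3LYP-D3(BJ)/def2-SVP in the gas phase for the 4-nitrophenyl member, -88.9 kcal/mol, is higher than that for the phenyl member, -91.7 kcal/mol. Last, the two barriers again: the barrier in electronic energy above the separated molecules at B3LYP-D3(BJ)/def2-SVP in the gas phase for the phenyl member, -5.2 kcal/mol, is lower than that for the 4-nitrophenyl member, -3.2 kcal/mol.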